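In this case the forecaster had the structures, the bonds that change, the level and the medium; it had no energy, no distance and no bond order from the calculation. The step as drawn is `C/[CH:2]=[CH:3]\[CH2:7][O:4]/[CH:8]=[CH:9]/c1ccc(Br)cc1>>C[C@H:2]([CH:3]=[CH2:7])[C@@H:9](c1ccc(Br)cc1)[CH:8]=[O:4]`. As drawn, from left to right, this step is a Claisen-type [3,3]-sigmatropic rearrangement of an allyl vinyl or allyl aryl ether, sulfide or amine.

Reading the labels off the drawing, O4 joins C7 to C8 in the reactant. C8 and C9 share a double bond, and C9 carries the bromophenyl group. C2 and C3 share the other double bond, C2 carries the methyl group, and C3 is tied to C7. C9-C2 forms and O4-C7 breaks. C8-O4 rises to a double bond, and C8 becomes the aldehyde carbon of the product. C7-C3 rises to a double bond at a methylene end. C9-C8 drops to a single bond. C3-C2 drops to a single bond. In the product, C2 and C9 each bear four different groups. What the drawing leaves open is how high the climb is, how long the changing bonds are at the saddle point, and how far each has come there.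

The forecaster reasoned from the unsubstituted parent, and it thought that the substituents here would pull in two directions. The bromophenyl group on C9 was expected to stabilise partial radical or cationic character at that atom in the transition state; that should lower the barrier a little. The methyl group on C2 should cost a small penalty. The forecaster thought that the forming aldehyde would help the bond-breaking side. The forecaster concluded that the barrier would lie a bit under the parent value. For the geometry, the forecaster assumed that O4-C7 would already be well stretched, and it assumed that the new bond C9-C2 would still be long. The aryl group on C9 was expected to make the transition state more dissociative, with C9-C2 somewhat longer than in the parent. The forecaster pictured bond breaking and bond formation both under way, and it concluded that the transition state would be central overall.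

Unless something else is named, barriers are counted from the minimum at the reactant end of the path and given in free energy (low modes after Grimme, 1 M), in the gas phase, at ωB97M-V/def2-TZVP//B3LYP-D3(BJ)/def2-SVP. The calculation arrives at a 30.1 kcal/mol barrier above the minimum at the reactant end of the path, in free energy (low modes after Grimme, 1 M) at ωB97M-V/def2-TZVP//B3LYP-D3(BJ)/def2-SVP in the gas phase. The blind forecast of 30.0 kcal/mol for the barrier in free energy (low modes after Grimme, 1 M) above the minimum at the reactant end of the path at ωB97M-V/def2-TZVP//B3LYP-D3(BJ)/def2-SVP in the gas phase came out 0.1 kcal/mol too low, which counts as a hit. The step also comes with a -11.5 kcal/mol reaction energy between the minima at the two ends of the path, in free energy (low modes after Grimme, 1 M) at ωB97M-V/def2-TZVP//B3LYP-D3(BJ)/def2-SVP in the gas phase.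

Next comes the saddle point itself, which has a single imaginary frequency of 347i cm-1. There the reacting atoms form a ring of six atoms, in a chair. For the forming bond, the optimised structure has C9-C2 measuring 2.47 Å at the transition state. The forecast of 2.35 Å for C9-C2 came out 0.12 Å too short, which counts as a hit. The finished bond has C9-C2 measuring 1.58 Å at the product end of the path. For the breaking bond, the path runs from O4-C7 measuring 1.43 Å at the reactant end of the path to O4-C7 measuring 2.02 Å at the transition state. The forecast of 1.95 Å for O4-C7 came out 0.07 Å too short, which counts as a hit.

Turning to how each bond has changed, the bond orders are of Wiberg's kind, in the IAO basis and the charges are IAO charges, at B3LYP-D3(BJ)/def2-SVP. The saddle point shows C9-C2 with a bond order of 0.24 at the transition state and O4-C7 with a bond order of 0.35. On the oxygen side of the ring, the computed structure has C8-O4 with a bond order of 1.46 and C9-C8 with a bond order of 1.42. Across the ring stand C7-C3 with a bond order of 1.43 and C3-C2 with a bond order of 1.50. Oxygen O4 carries a charge of -0.32 e on O4 at the reactant end of the path and then a charge of -0.42 e on O4 at the transition state. Its old partner C7 carries a charge of -0.04 e on C7 at the reactant end of the path and then a charge of -0.14 e on C7 at the transition state.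

The progress of the two bonds can now be stated. C9-C2 has made 26% of its change in bond order, and O4-C7 has made 62% of its change in bond order. O4-C7 is further along than C9-C2 at the transition state. Along the path O4-C7 changes before C9-C2. Of the stretching of the two forming and breaking bonds in the imaginary mode, O4-C7 makes up 64%. The step has a synchronicity of 0.59 at the transition state, and the path runs in one stage. On average the two forming and breaking bonds stand at 44% of their change in bond order at the transition state. The blind forecast that the transition state would be central holds: the transition state is central.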